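Today you get two reactions on the board at once. The first reaction is `C/[C:11](=[N:12]/[O:10][C:7](=O)O)[NH2:5]>>C[C-:11]=[N+:12]=[O:10].O=[C:7](O)[NH2:5]`, and the second reaction is `N[C:13](=[O:2])[C:3](O)=[CH2:6]>>N[C:13]1=[C:3](O)[CH2:6][O:2]1`. They share no molecule, and the drawings differ in many respects. Keep that in mind all the way through.

Turn to the first reaction. What goes in is `C/[C:11](=[N:12]/[O:10][C:7](=O)O)[NH2:5]`. What kind of molecule is this? Start at C11. It bears a methyl group and the amino group N5, and it is joined by a double bond to N12. N12 carries O10, and O10 is bound to C7, a carbon that also holds a carbonyl oxygen and a hydroxyl group. You have a carbon with an amino group at one end and a carboxyl unit at the other, linked through nitrogen and oxygen.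

Which bonds change? C7-N5 forms: the amino nitrogen takes hold of the carboxyl carbon. C11-N5 breaks, and the amino group leaves the carbon that bore it. C7-O10 breaks, and the carboxyl carbon leaves the oxygen on nitrogen. O10-N12 rises to a double bond. Count them: one bond forms and two break. How are these atoms arranged at the transition state? The reacting atoms form a ring of five atoms: C7, N5, C11, N12 and O10.

What is there at the end that was not there at the start? Two molecules. One is `O=[C:7](O)[NH2:5]`, carbamic acid, in which C7 holds N5 beside its carbonyl oxygen and its hydroxyl group. The other is `C[C-:11]=[N+:12]=[O:10]`, a chain of methyl group, C11, N12 and O10, drawn with a negative formal charge on C11 and a positive one on N12. The amino group has moved from one carbon to another, and the molecule has come apart in the same step.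

How high is the barrier to all this? You need the conventions before any number. Each barrier is counted from the minimum at the reactant end of the path; all stand at ωB97M-V/def2-TZVP on geometries from B3LYP-D3(BJ)/def2-SVP in the gas phase. The frequencies at B3LYP-D3(BJ)/def2-SVP give the zero-point and thermal terms; the temperature is 298.15 K. From electronic energy to free energy, the first reaction's barrier in kcal/mol reads 64.4, 62.8 (zero-point energy added), 62.7 (enthalpy), 63.0 (free energy, harmonic, 1 atm), 63.0 (free energy, low modes after Grimme, 1 M).

Now the second reaction, where what goes in is `N[C:13](=[O:2])[C:3](O)=[CH2:6]`. What do you see? C13 is an amide carbon: it bears an amino group, it is joined by a double bond to O2, and a single bond links it to C3. C3 bears a hydroxyl group and is joined by a double bond to the methylene carbon C6. Read along the chain O2, C13, C3, C6 and you find a double bond at either end and a single bond in the middle.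

Which bonds change here? C6-O2 forms, and the chain closes on itself. C3-C6 drops to a single bond. C13-O2 drops to a single bond. C13-C3 rises to a double bond. One bond forms, and no bond breaks. At the transition state the reacting atoms form a ring of four atoms. And the product? It is `N[C:13]1=[C:3](O)[CH2:6][O:2]1`, a four-membered ring of one oxygen and three carbons, with the amino group still on C13 and the hydroxyl group still on C3. What does this climb come to? From electronic energy to free energy, the second reaction's barrier in kcal/mol reads 67.4, 65.8 (zero-point energy added), 65.7 (enthalpy), 66.1 (free energy, harmonic, 1 atm), 66.0 (free energy, low modes after Grimme, 1 M).

Set the two side by side, and the first reaction's one reactant molecule ends as two molecules, the second reaction's stays one; in neither is a hydrogen among the atoms whose bonds form or break. What else do the drawings tell you? Both reactants hold an amino group, a hydroxyl group and a carbonyl group. In both, the reacting atoms close a ring at the transition state. In the first reaction nitrogen makes the new bond to carbon, and the two products as drawn contain no ring. In the second reaction oxygen makes the new bond to carbon, and the ring stays in the product. Formal charges are drawn on one product of the first reaction, and none are drawn in the second.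

What does the zero-point energy do to each barrier? In the calculation, adding zero-point energy moves the first reaction's barrier by -1.6 kcal/mol and the second's by -1.6 kcal/mol: about the same step in both. Next in the series, going from enthalpy to free energy (harmonic, 1 atm) moves the first reaction's barrier by +0.3 kcal/mol and the second's by +0.4 kcal/mol: about the same step in both. How do the zero-point steps stand among other computed reactions? The first reaction's zero-point step, -1.6 kcal/mol, lies above the last tenth of the 1,588 computed reactions in which one molecule ends as more: median -4.2 kcal/mol, first and last tenth -6.1 kcal/mol and -2.3 kcal/mol. The second reaction's zero-point step, -1.6 kcal/mol, lies between the first and the last tenth of the 5,363 computed reactions in which one molecule stays one: median -2.2 kcal/mol, first and last tenth -3.9 kcal/mol and -0.9 kcal/mol. What of the change of standard state? Moving the standard state from 1 atm to 1 M leaves both free-energy barriers as they are: in each reaction one species goes in and one saddle point comes out. Where do the two barriers stand relative to each other? By the computed numbers, the first reaction's barrier less the second's is -3.0 kcal/mol in electronic energy and -3.0 kcal/mol in free energy (low modes after Grimme, 1 M): the gap moves by less than 1.0 kcal/mol. Among computed pairs, in 66 of 100 pairs of this kind the zero-point step is the lower for the reaction whose molecule ends as more; in this pair the two steps are about the same.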